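Exam question: follow the step `c1ccc(-[c:7]2nc[cH:8][n:9][n:1]2)cc1.FC(F)C[C:4]#[CH:6]>>FC(F)C[c:4]1[c:7](-c2ccccc2)nc[cH:8][cH:6]1.[N:9]#[N:1]` from the drawn structures to its barrier and its end point.

How far have the two bonds that form and the two that break come when the system crosses its saddle point?

As drawn, from left to right, this step is a Diels-Alder reaction of a triazine or pyridazine with an alkyne in which dinitrogen leaves in the same kinetic step. From the saddle point the path followed at this level leads down to the aromatic ring and dinitrogen and passes the bicyclic adduct's geometry without stopping at a minimum.

Partner A is `c1ccc(-[c:7]2nc[cH:8][n:9][n:1]2)cc1`, which bears N1, C7, C8 and N9, and partner B is `[CH:6]#[C:4]CC(F)F`, which bears C4 and C6. Partner A is a six-membered ring with three nitrogen atoms: N1 and N9 are neighbours, C7 carries the phenyl group and is bonded to N1, and C8 carries a hydrogen and is bonded to N9. Partner B is a terminal alkyne: C6 carries a hydrogen, and C4 carries a methylene group that leads to the difluoromethyl end.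

Reading the two sides against each other, C7-C4 and C8-C6 form, while C7-N1 and N9-C8 break. N1 and N9 leave as dinitrogen. A new six-membered ring with one nitrogen remains, in which C7 and C4 are neighbours, with the phenyl group on C7 and the fluorinated chain on C4. Three questions are open. Does the contact between the two carbons with groups or the one between the two carbons with hydrogen come closer? Have the ring bonds to nitrogen moved yet? Which partner gives up charge?

Start with the new contacts. C7-C4 at the transition state, 2.36 Å, is longer than C8-C6, 2.01 Å. The finished ring has C7-C4 at 1.42 Å at the product end of the path and C8-C6 at 1.39 Å. The bonds to nitrogen begin with C7-N1 at 1.34 Å at the reactant end of the path and N9-C8 at 1.33 Å. For the saddle point itself, C7-N1 at the transition state, 1.39 Å, and N9-C8, 1.39 Å, are about the same.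

How far has each bond come in terms of bonding? Bond orders are Wiberg bond orders in the IAO basis and charges are IAO charges, at B3LYP-D3(BJ)/def2-SVP. On the forming side, C8-C6 has made 30% of its change in bond order at the transition state, and C7-C4 has made 19% of its change in bond order. On the breaking side, C7-N1 has made 13% of its change in bond order, and N9-C8 has made 18% of its change in bond order. The four forming and breaking bonds have made 20% of their change in bond order on average, and this is an early transition state. Along the path, along the path C7-N1 lags behind C8-C6, and along the path N9-C8 and C7-N1 change together. The path runs in two stages through a single transition state, with no minimum between them.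

Which way does charge go? In the calculation, partner B has given up 0.05 e of charge at the transition state, and partner A has taken up 0.05 e of charge at the transition state.

Which motion carries the system across the saddle point? The structure has a single imaginary frequency of 513i cm-1. Of the stretching of the four forming and breaking bonds in the imaginary mode, C8-C6 makes up 71%, and of the stretching of the four forming and breaking bonds in the imaginary mode, C7-C4 makes up 26%.

How high is this saddle point? Unless something else is named, barriers are counted from the complex of the two partners and given in electronic energy, in the gas phase, at ωB97X-D/def2-TZVP//B3LYP-D3(BJ)/def2-SVP. The calculation gives a barrier that comes to 30.8 kcal/mol in electronic energy above the complex of the two partners at ωB97X-D/def2-TZVP//B3LYP-D3(BJ)/def2-SVP in the gas phase.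

What does it cost to bend each partner into shape? The 20.4 kcal/mol of electronic energy to distort partner A, the 14.2 kcal/mol of electronic energy to distort partner B and the electronic interaction energy of -15.8 kcal/mol between them add up to the barrier of 18.8 kcal/mol in electronic energy above the separated molecules at B3LYP-D3(BJ)/def2-SVP in the gas phase.

Where does the step end? The path closes with a reaction energy that comes to -93.1 kcal/mol in electronic energy between the minima at the two ends of the path at ωB97X-D/def2-TZVP//B3LYP-D3(BJ)/def2-SVP in the gas phase.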